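The question is what changes in the step `C=[CH:5][O:1][CH2:8][O:6]CN>>[O:1]=[CH2:8].C=[CH:5][O:6]CN` and how far its barrier differs between two kinds of calculation. The reacting atoms sit in the middle of an open chain with no ring and no formal charge. C5 is a vinyl carbon: it bears one hydrogen and a double bond to a terminal methylene group, and its remaining bond goes to O1. O1 links C5 to C8, a methylene carbon that bears two hydrogens and a second oxygen, O6. O6 carries an aminomethyl group, a methylene carbon with an amino group on it. The steps of its class are taken from two public data sets and computed anew: those in which the same pattern of bonds between the same elements forms, breaks and changes in order. One molecule goes in and two come out. Two bonds break: C5-O1 and C8-O6. One bond forms: C5-O6. C8-O1, drawn single in the reactant, rises to a double bond. All four changes lie on the same four atoms, and at the saddle point these reacting atoms form a ring of four atoms, with C5, O1, C8 and O6 in turn around it. The vinyl double bond at C5 is drawn in both reactant and product, and the carbon-nitrogen bond stands unchanged. One product is formaldehyde, `[CH2:8]=[O:1]`, in which the new double bond joins O1 and C8 and C8 keeps its two hydrogens. The other product, `C=[CH:5][O:6]CN`, holds the new C5-O6 bond: O6 now bears the vinyl group and the aminomethyl group. Both barriers are electronic energies in the gas phase, counted from the minimum at the reactant end of the path, on geometries from B3LYP-D3(BJ)/def2-SVP. -2.7 kcal/mol: by so much this step's barrier moves from M06-2X/def2-TZVP, 74.9 kcal/mol, to ωB97M-V/def2-TZVP, 72.2 kcal/mol. The class's own record, 112 steps computed alike: a median move of -3.6 kcal/mol, eight of ten from -5.0 kcal/mol to -2.8 kcal/mol: this step lies over the upper end of that span. For a next step of this class computed alike: add the class's median to the barrier at M06-2X/def2-TZVP and allow for 1.4 kcal/mol: in eight of ten or more of these steps the sum lay that near the barrier at ωB97M-V/def2-TZVP. For this step the sum is 71.3 kcal/mol and the barrier at ωB97M-V/def2-TZVP 72.2 kcal/mol: 0.9 kcal/mol apart, within the allowance; the allowance is the longer of the span's two sides, so a step beyond the span's nearer end can still lie within the allowance; without the median added the miss is 2.7 kcal/mol; this step is itself among the 112 steps counted.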